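In `FC(F)(F)[C:8](=[CH2:2])/[CH:4]=[CH:9]\[CH3:1]>>FC(F)(F)/[C:8]([CH3:2])=[CH:4]/[CH:9]=[CH2:1]` the bond to be made is H1-C2 and the bond to be broken is H1-C1. As drawn, from left to right, this step is a [1,5]-sigmatropic hydrogen shift. The reactant, `[CH2:2]=[C:8](/[CH:4]=[CH:9]\[CH3:1])C(F)(F)F`, is an open-chain conjugated diene whose five backbone carbons read C2, C8, C4, C9, C1 along the chain. C2 is a methylene end, doubly bonded to C8. C8 carries the trifluoromethyl group and is joined by a single bond to C4. C4 and C9, each with one hydrogen, share the other double bond of the diene. That double bond is drawn cis: C8 on C4 and C1 on C9 stand on the same side of it. C1 is a methyl carbon with three hydrogens, and H1 is one of them.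

The two reacting carbons stand at opposite ends of the backbone. C1 is a saturated carbon attached to C9 and to hydrogens alone, and C2 is a doubly bonded carbon attached to C8 and to hydrogens alone. The trifluoromethyl group stands on C8, an inner atom of the chain, and its fluorine atoms take no part in any bond change. H1 is the one atom that changes its partner, and the carbon backbone keeps its connectivity. In the same step C1-C9 rises to a double bond, C9-C4 drops to a single bond, C4-C8 rises to a double bond and C8-C2 drops to a single bond.

The product, `[CH2:1]=[CH:9]/[CH:4]=[C:8](\[CH3:2])C(F)(F)F`, has a new methyl group at C2 and a new methylene end at C1. C8 now bears the trifluoromethyl group and the methyl carbon C2, and the new C4-C8 double bond is drawn with C2 and C9 cis.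

Counted from the reactant at its lowest located minimum: electronic energies, gas phase, geometries from B3LYP-D3(BJ)/def2-SVP throughout. The barrier of this step: 37.1 kcal/mol at M06-2X/def2-TZVP; 37.4 kcal/mol at ωB97M-V/def2-TZVP; the move, +0.3 kcal/mol. For that change the class's median is +0.2 kcal/mol over 502 steps computed alike; eight of ten lie between -0.4 kcal/mol and +1.0 kcal/mol; this step lies inside that span. A small median move, +0.2 kcal/mol: on a next step of this class computed alike allow for 0.8 kcal/mol around the barrier at M06-2X/def2-TZVP with the median added: so near the sum came to the barrier at ωB97M-V/def2-TZVP in eight of ten or more of these steps. Held against this step: the sum, 37.3 kcal/mol, lies 0.1 kcal/mol from the barrier at ωB97M-V/def2-TZVP, 37.4 kcal/mol: inside the allowance.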